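Two bonds have to be made in `CC[C:3]#[N+:1][CH2-:2].C/[CH:7]=[CH:8]/C1OCCO1>>CC[C:3]1=[N:1][CH2:2][C@@H:7](C)[C@@H:8]1C1OCCO1`: C3-C8 and C2-C7. Nothing is cut outright as drawn. C8-C7 drops to a single bond, and the carbon-nitrogen triple bond of the first molecule ends as a double bond inside the new ring. In that molecule, C2 is the methylene end with the formal negative charge, bonded to N1 with the formal positive charge, and C3 carries the ethyl group. In the alkene, C7 carries the methyl group and C8 carries the ring with two oxygen atoms. The product has a new five-membered ring with one nitrogen atom. The step drawn here, read from left to right, is a 1,3-dipolar cycloaddition of a nitrile ylide to an alkene.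

How high is the saddle point between these two ends? And which number deserves the name of barrier, when one saddle point can be quoted in several correct ways? A first number needs a convention: the level is ωB97M-V/def2-TZVP//B3LYP-D3(BJ)/def2-SVP in the gas phase, the energies are given in electronic energy and a barrier is counted from the separated molecules, unless something else is named. The bare electronic energy gives the saddle point a barrier of 4.9 kcal/mol at ωB97M-V/def2-TZVP//B3LYP-D3(BJ)/def2-SVP in the gas phase, in electronic energy, above the separated molecules. Each further kind of energy below is placed against this starting value, with the same zero.

Zero-point energy is the vibrational energy that a molecule keeps even in its lowest vibrational state. With this term included, the saddle point has a barrier of 5.6 kcal/mol at ωB97M-V/def2-TZVP//B3LYP-D3(BJ)/def2-SVP in the gas phase, in electronic energy with zero-point energy, above the separated molecules. The barrier, counted from the separated molecules, moves by 0.7 kcal/mol when electronic energy with zero-point energy takes the place of electronic energy at B3LYP-D3(BJ)/def2-SVP in the gas phase: the two values count as about the same. Enthalpy is the next kind to place. The barrier, counted from the separated molecules, moves by 0.5 kcal/mol when enthalpy takes the place of electronic energy at B3LYP-D3(BJ)/def2-SVP in the gas phase: the two values count as about the same. The enthalpy count itself gives a barrier of 5.4 kcal/mol at ωB97M-V/def2-TZVP//B3LYP-D3(BJ)/def2-SVP in the gas phase, in enthalpy, above the separated molecules.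

Next, the barrier, counted from the separated molecules, rises by 13.0 kcal/mol when free energy (harmonic, 1 atm) takes the place of electronic energy at B3LYP-D3(BJ)/def2-SVP in the gas phase. The saddle point here has a barrier of 17.9 kcal/mol at ωB97M-V/def2-TZVP//B3LYP-D3(BJ)/def2-SVP in the gas phase, in free energy (harmonic, 1 atm), above the separated molecules. Treating the low modes apart gives a barrier of 18.8 kcal/mol at ωB97M-V/def2-TZVP//B3LYP-D3(BJ)/def2-SVP in the gas phase, in free energy (low modes after Grimme, 1 atm), above the separated molecules. The standard state is the last thing to vary within this count. The other standard state gives a barrier of 16.0 kcal/mol at ωB97M-V/def2-TZVP//B3LYP-D3(BJ)/def2-SVP in the gas phase, in free energy (harmonic, 1 M), above the separated molecules. With both changes in place, the saddle point has a barrier of 16.9 kcal/mol at ωB97M-V/def2-TZVP//B3LYP-D3(BJ)/def2-SVP in the gas phase, in free energy (low modes after Grimme, 1 M), above the separated molecules.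

From where is the barrier counted? Counted from the complex of the two partners the barrier in electronic energy at B3LYP-D3(BJ)/def2-SVP in the gas phase is 7.3 kcal/mol higher than counted from the separated molecules. The depth of the complex is no sharp number here: in a double-zeta basis close partners borrow each other's basis functions, and that lowers both the complex and the transition state by a few kcal/mol against the separated molecules. The calculation finds a barrier of 11.0 kcal/mol at ωB97M-V/def2-TZVP//B3LYP-D3(BJ)/def2-SVP in the gas phase, in electronic energy, above the complex of the two partners. The free-energy count from that zero shows a barrier of 12.4 kcal/mol at ωB97M-V/def2-TZVP//B3LYP-D3(BJ)/def2-SVP in the gas phase, in free energy (low modes after Grimme, 1 M), above the complex of the two partners.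

Where does the step lead? The path ends with a -73.2 kcal/mol reaction energy at ωB97M-V/def2-TZVP//B3LYP-D3(BJ)/def2-SVP in the gas phase, in electronic energy, between the minima at the two ends of the path. The same path shows a -65.7 kcal/mol reaction energy at B3LYP-D3(BJ)/def2-SVP in the gas phase, in electronic energy, between the minima at the two ends of the path.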